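A: Here is the reaction, `C[C:2]1([N:1]=[C:9]=N)[N:4]=[C:5]1[CH3:3]>>[H]/N=[C:9](\[N:1]=[C:2](\C)[C:5]#[N:4])[CH3:3]`. On seeing it, the forecaster thought of a three-membered ring that should open while a methyl group changes its seat.

B: Let me read the drawing myself. The reactant is `C[C:2]1([N:1]=[C:9]=N)[N:4]=[C:5]1[CH3:3]`. The ring holds C2, N4 and C5. C5 carries the methyl carbon C3, and C2 carries N1, which is bonded to C9.

A: And the product is `[H]/N=[C:9](\[N:1]=[C:2](\C)[C:5]#[N:4])[CH3:3]`, one open chain. C2-N4 breaks and C3-C5 breaks. C3-C9 forms. C5 and N4 are left as a cyano group on C2.

B: The reacting atoms C3, C5, C2, N1 and C9, with N4 beside them, make a ring of six atoms at the saddle point. What did the forecaster make of the barrier?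

A: The forecaster reasoned that opening the small ring and making a cyano group should push the reaction toward the product. It reasoned that a migrating alkyl carbon would have to be bonded to two centres at once with poor overlap, and that this should be costly. The forecaster thought C9 would be electrophilic, which should take something off the cost. It expected a barrier that heating could still overcome.

B: And the geometry?

A: The forecaster expected C2-N4 to be stretched beyond a single bond but not gone, because it pictured the cyano group as only partly made. It expected C3-C9 to be long, as it thought typical of a migrating methyl. The forecaster judged breaking and forming to be about equally advanced, so it guessed a central transition state.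

B: Then the geometry of the saddle point itself.

A: The calculation gives lengths of 2.25 Å for C3-C9 and 1.87 Å for C3-C5 and 2.39 Å for C2-N4 at the transition state. On the two bonds to the methyl carbon: C3-C5 at the transition state, 1.87 Å, is shorter than C3-C9, 2.25 Å.

B: What do bond order and charge mean in what comes next?

A: A word on that: the charges are IAO charges and the bond orders are of Wiberg's kind, in the IAO basis, at B3LYP-D3(BJ)/def2-SVP on the data set's geometries. On how far each bond has changed: C2-N4 has made 89% of its change in bond order at the transition state, and C3-C5 has made 45% of its change in bond order. For the new bond, C3-C9 has made 30% of its change in bond order. So breaking, chiefly of C2-N4, runs ahead of forming, whereas the forecaster had judged them about equally advanced.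

B: What of the bonds that only change their order?

A: The calculation gives a C5-N4 bond order of 2.33 and a C2-N1 bond order of 1.58. Beside them stands a C9-N1 bond order of 1.37.

B: And the average over the three?

A: On average the three forming and breaking bonds stand at 55% of their change in bond order. The methyl carbon has a charge of -0.51 e on C3, and its new partner has a charge of 0.32 e on C9.

B: Now the energies. How are they counted?

A: By this convention: barriers are counted from the reactant as the data set optimised it on its own; unless something else is named they are given in electronic energy, in the gas phase, at B3LYP-D3/TZVP. The RGD1 data set reports no path followed from this saddle point at a DFT level; it assigned the saddle point to this reaction with a trained classifier; the energies, at B3LYP-D3/TZVP, are the set's own, and the bond orders and charges are ours, at B3LYP-D3(BJ)/def2-SVP on the set's geometries.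

B: How high is the climb?

A: The calculation gives a barrier in electronic energy at B3LYP-D3/TZVP in the gas phase (above the reactant as the data set optimised it on its own) that comes to 56.3 kcal/mol.

B: And the two sides against each other?

A: The calculation gives a reaction energy of -27.9 kcal/mol in electronic energy at B3LYP-D3/TZVP in the gas phase (between the molecules of the two sides, each as the data set optimised it on its own). For the way back it gives a reverse barrier in electronic energy at B3LYP-D3/TZVP in the gas phase (above the product as the data set optimised it on its own) that comes to 84.2 kcal/mol.

B: Take the items one at a time. The barrier?

A: On the barrier: the blind forecast of 38.0 kcal/mol for the barrier in electronic energy at B3LYP-D3/TZVP in the gas phase (above the reactant as the data set optimised it on its own) was 18.3 kcal/mol too low.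

B: The new carbon-carbon bond?

A: On C3-C9: the blind forecast of 2.15 Å for C3-C9 at the transition state was 0.10 Å too short, which counts as a hit.

B: The ring bond?

A: On C2-N4: the forecast of 2.05 Å for C2-N4 was 0.34 Å too short.

B: And the position of the saddle point?

A: On that: the blind forecast that the transition state would be central holds: this is a central transition state.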